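`O=[N+]([O-])c1ccc(-c2cccc(-[c:7]3[o:1][c:3](=O)[s:6][n:8]3)c2)cc1`

The reacting atoms all belong to one five-membered ring, which runs C7, O1, C3, S6, N8 and closes back to C7. C3 is a carbonyl carbon: it bears an exocyclic oxygen and is bonded to O1 and S6 within the ring. C7 is the one ring atom with a carbon substituent, a six-membered aryl ring joined to it directly. That aryl ring carries a second aryl ring meta to C7, and this second ring has a nitro group para to the bond between the two rings. The reaction as drawn is `O=[N+]([O-])c1ccc(-c2cccc(-[c:7]3[o:1][c:3](=O)[s:6][n:8]3)c2)cc1>>O=[C:3]=[O:1].O=[N+]([O-])c1ccc(-c2cccc([C:7]#[N+:8][S-:6])c2)cc1`. Both aryl rings and the nitro group pass through it unchanged, and all the bond changes lie in the five-membered ring.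

Reading across the arrow, the ring opens at two places: C7-O1 breaks and S6-C3 breaks. Each of these two bonds joins the departing fragment to the rest of the ring, C7-O1 at its oxygen end and S6-C3 at its carbon end. The fragment made of C3, O1 and the exocyclic oxygen leaves as carbon dioxide, `O=[C:3]=[O:1]`. Left behind on the aryl group is the chain of C7, N8 and S6, `O=[N+]([O-])c1ccc(-c2cccc([C:7]#[N+:8][S-:6])c2)cc1`, with a positive formal charge on N8 and a negative one on S6. No bond forms in this step; two bonds break, and two others change order. C3-O1 rises to a double bond, and C7-N8 rises to a triple bond. The nitrogen-sulfur bond is drawn on both sides of the arrow. One molecule thus gives two. How high is the barrier to this ring opening?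

Energies are electronic, at B3LYP-D3(BJ)/def2-SVP; the barrier is counted from the minimum at the reactant end of the path; each number in a solvent rests on single points at the gas-phase geometries and is set against the gas phase; 0.5 kcal/mol or less counts as about the same. The calculation finds a barrier of 34.2 kcal/mol in the gas phase for the loss of carbon dioxide from the ring. For acetonitrile, the conductor-like model lowers the barrier by 1.3 kcal/mol; SMD lowers it by 1.7 kcal/mol. For toluene, the conductor-like model lowers the barrier by 0.6 kcal/mol; SMD lowers it by 1.0 kcal/mol. Of the two solvents in the conductor-like model, acetonitrile gives the lower barrier, by 0.7 kcal/mol. Charges are IAO charges. The labelled atoms are the five ring atoms C7, O1, C3, S6 and N8 of the reactant as drawn, and at them C7-O1 and S6-C3 break and C7-N8 and C3-O1 rise in bond order. At the transition state the labelled atoms bear 0.20 e less charge, signs aside, than at the reactant end of the path. Of every 100 steps computed alike whose labelled atoms bear over 0.10 e less charge, signs aside, at the transition state, acetonitrile in the conductor-like model lowers the barrier in 31, leaves it about the same in 35 and raises it in 34: this step is one of the 31 with the lower barrier; in SMD acetonitrile lowers this step's barrier. With the geometries unchanged, a better level, ωB97M-V/def2-TZVP, gives this step a gas-phase barrier of 41.9 kcal/mol.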